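Take this reaction: `C/[CH:3]=[CH:7]/CO.Fc1c(F)c(F)c([C:5](=[O:4])[O:9][OH:8])c(F)c1F>>C[C@H:3]1[C@H:7](CO)[O:8]1.Fc1c(F)c(F)c([C:5]([OH:4])=[O:9])c(F)c1F`. Which bonds have to be made and broken? You can read them off the labels. Three bonds form: C3-O8, C7-O8 and H8-O4. Two bonds break: O8-H8 and O8-O9. Three others change order as drawn: O9-C5 rises to a double bond, C3-C7 drops to a single bond, and C5-O4 drops to a single bond.

Now look at what stands on the left. One partner is a chain of four carbons. Its double bond is C3-C7, with a methyl group on C3 and a hydroxymethyl group on C7. The other partner is a peroxy acid. A benzene ring with five fluorines is attached to C5, and C5 carries O4 by a double bond and O9 by a single bond. O9 is bonded to O8, and O8 carries H8.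

Which atom changes partners most visibly? That is O8. On the left it is bonded to O9 and H8; on the right it is bonded to C3 and C7, and you have a three-membered ring of C3, C7 and O8. That ring is an epoxide, and the hydroxymethyl group still stands on C7.

And what is left of the peroxy acid? The former H8 now sits on O4, so O4 has become the hydroxyl oxygen of a carboxylic acid, while O9, once a peroxide oxygen, has become its carbonyl oxygen. C5 stays bonded to both of them and to the ring. Notice what stays out of it: the hydroxyl group of the chain and the fluorines carry no labels, and none of their bonds is on the list. All eight changes belong to this single step, and one saddle point stands between the two sides.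

Each number in a solvent rests on single points at the gas-phase geometries, in electronic energy at B3LYP-D3(BJ)/def2-SVP, and is set against the gas phase; the barrier is counted from the complex of the two partners; up to 0.5 kcal/mol counts as about the same. For this oxygen transfer the calculation finds a barrier of 13.0 kcal/mol in the gas phase. With the conductor-like model, acetonitrile lowers the barrier by 1.0 kcal/mol; toluene lowers it by 0.5 kcal/mol: the second counts as about the same as in the gas phase. With SMD, acetonitrile lowers the barrier by 0.3 kcal/mol; toluene lowers it by 0.2 kcal/mol: both count as about the same as in the gas phase. Between the conductor-like model and SMD the barrier differs most for acetonitrile: by 0.7 kcal/mol, SMD's being the higher. The charges are IAO charges. The named atoms are, as drawn, the carbons C3 and C7 of the chain, the carbon C5 and the oxygens O4, O8 and O9 of the peroxy acid, and its hydrogen H8, and at them the bonds C3-O8, C7-O8 and H8-O4 form while O8-H8 and O8-O9 break. At the transition state the named atoms bear about as much charge, signs aside, as at the reactant end of the path. In every 100 steps computed alike whose named atoms bear about as much charge, signs aside, at the transition state, acetonitrile in the conductor-like model lowers the barrier in 46, raises it in 18 and leaves it about the same in 36: this step belongs to the 46 with the lower barrier; in SMD acetonitrile leaves this step's barrier about the same.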